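`O=c1o[cH:2][cH:1][c:5](-c2ccccc2)[cH:3]1.C[C:9]#[CH:7]>>C[C:9]1=[CH:7][C@H:2]2OC(=O)[C@@H:3]1[C:5](c1ccccc1)=[CH:1]2`

`CO[c:5]1[cH:1][cH:2]oc(=O)[cH:3]1.C[C:9]#[CH:7]>>CO[C:5]1=[CH:1][C@H:2]2OC(=O)[C@@H:3]1[C:9](C)=[CH:7]2`

Taken from left to right as drawn, the one reaction is a Diels-Alder reaction of a 2-pyrone with an alkyne and so is the other.

Both the phenyl member and the methoxy member take the same alkyne, whose C9 carries a methyl group and whose C7 carries a hydrogen, and both take a pyrone ring in which C3 stands next to the carbonyl carbon and C2 next to the ring oxygen. On each left-hand side stand these two separate molecules; on each right-hand side stands one bridged bicyclic molecule. The right-hand side has two bonds that the left-hand side lacks: C3-C9 forms and C2-C7 forms, closing a carbon ring of C1, C2, C3, C5, C7 and C9, with the ring oxygen and the carbonyl carbon as a bridge between C2 and C3. As drawn, no bond breaks. C1-C2 drops to a single bond, C3-C5 drops to a single bond, and C5-C1 rises to a double bond; C9-C7 drops to a double bond from the triple bond of the alkyne. The one group that is changed is the substituent on C5: a phenyl group in the phenyl member, a methoxy group in the methoxy member. It stands on C5 on both sides, an atom that takes part in neither new bond and carries the C5-C1 double bond on the right-hand side. C5 is next to C3, which takes part in one of the new bonds.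

The level B3LYP-D3(BJ)/def2-SVP and electronic energy are common to the four reaction energies; lower means further towards the negative; at 1.0 kcal/mol or less apart, two reaction energies are too close to call; structures are not part of the comparison: reactants and products are the gas-phase ones in both media; one definition serves both members: right-hand side less left-hand side, taken between the separate, relaxed molecules of the two sides. In the gas phase the reaction energy of the phenyl member is -37.5 kcal/mol and that of the methoxy member -34.0 kcal/mol: the phenyl member is lower in reaction energy by 3.5 kcal/mol. The phenyl member has a reaction energy of -36.2 kcal/mol in a conductor-like polarizable continuum model of toluene, the methoxy member one of -32.6 kcal/mol: the phenyl member is lower in reaction energy by 3.6 kcal/mol. Run the methoxy member's reaction forwards and the phenyl member's backwards, on paper: the energy of that exchange is the methoxy member's reaction energy less the phenyl member's. The shifts from the gas phase to the conductor-like model of toluene are +1.3 kcal/mol (the phenyl member) and +1.4 kcal/mol (the methoxy member); the difference reads +3.5 kcal/mol in the gas phase and +3.6 kcal/mol in the conductor-like model of toluene and so changes by 0.1 kcal/mol. For this class the count runs over 533 pairs, which draw on 315 reactions: signs aside, the median is 1.1 kcal/mol for a reaction energy's shift and 0.3 kcal/mol for a difference's change, and 0.5 kcal/mol bounds the change in eight pairs out of ten; a lower member is named in the gas phase in 414 pairs; in the conductor-like model of toluene that member stays lower in 395, gives way in none, and the call is too close in 19; this pair is part of that count. If the pair is a new one of this class, the difference in the conductor-like model of toluene can be put equal to the one in the gas phase, a rule that is off by 0.5 kcal/mol or less eight times out of ten; the ranking is kept in 395 of 414 ranked pairs; for a single reaction energy the median shift is 1.1 kcal/mol, two times the difference's 0.3 kcal/mol or more; the counts compare one setting with the other and give no verdict on the continuum model. This pair: a change of 0.1 kcal/mol in the difference, within the 0.5 kcal/mol that covers eight pairs in ten; the phenyl member stays the lower member, in the gas phase and in the conductor-like model of toluene.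

How often such an estimate holds was counted on some computed cases of the class; for further cases it may hold less often.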